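Look at which groups sit on and next to the reacting atoms in this drawing: `C[C@H:7]1[C:1](=O)[CH:8]=[C:5]1OC(F)(F)F>>C/[CH:7]=[C:5](/OC(F)(F)F)[CH:8]=[C:1]=O`. As drawn, from left to right, this step is an electrocyclic ring opening of a cyclobutenone to a vinylketene. What do you find in the reactant? You find a four-membered ring of C1, C8, C5 and C7. C1 is the carbonyl carbon, with its oxygen doubly bonded. C7 is joined to C1 and C5 and carries a methyl group and one hydrogen. C5 carries an oxygen, and that oxygen bears a trifluoromethyl group. C8 carries one hydrogen and is doubly bonded to C5. And the product? It is an open chain. Which bonds change on the way there? C1-C7 breaks. C5-C7 rises to a double bond. C1-C8 rises to a double bond. C8-C5 drops to a single bond. What stands at the ends of the chain? One end is C1 with its oxygen, and the other end is the methyl group on C7. As its zero a barrier has the reactant at its lowest located minimum; no structure was relaxed in a solvent model: each such model acts on the gas-phase geometries as they are; every barrier here is an electronic energy at B3LYP-D3(BJ)/def2-SVP. This step's barrier is 25.7 kcal/mol in the gas phase and 26.8 kcal/mol in a conductor-like polarizable continuum model of toluene: a change of +1.1 kcal/mol. Across the 919 steps counted in this class, the median of the shifts is +0.8 kcal/mol, and +0.3 kcal/mol to +1.1 kcal/mol is the span of eight in ten; this step belongs to those counted and lies at the upper edge of that span. With a further step of the class in view, add 0.8 kcal/mol to the value in the gas phase, and the result estimates that step's barrier in the conductor-like model of toluene; that estimate has a margin of 0.5 kcal/mol (so far does the span reach from its median); the margin is as wide as the shift scatters in the class and says nothing of a model's accuracy; the margin of this class is larger than half of its median shift (0.5 kcal/mol against 0.8 kcal/mol): in eight of ten counted steps the barrier shifts the same way, by +0.3 kcal/mol at one end and +1.1 kcal/mol at the other. Worked through for this step, 25.7 kcal/mol plus 0.8 kcal/mol equals 26.5 kcal/mol, and the calculation in the conductor-like model of toluene has 26.8 kcal/mol, a distance of 0.3 kcal/mol, inside the margin; the barrier in the gas phase, left as it is, lies 1.1 kcal/mol from the value computed in the conductor-like model of toluene.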